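`C=[CH:3][CH2:7]O[C:2](=O)[NH:6]N`

The bonds that change lie in a ring of four atoms: C7, C2, N6 and C3. In the reactant `C=[CH:3][CH2:7]O[C:2](=O)[NH:6]N` only two edges of that ring exist. C7, the methylene carbon, is bonded to the vinylic carbon C3 and to the ester oxygen; C2, the carbonyl carbon, is bonded to that same oxygen and to N6, which carries a hydrogen and the terminal amino group. The products are `O=[C:2]1O[CH2:7]1` and `C=[CH:3][NH:6]N`. Between the two drawings C7-C3 breaks and N6-C2 breaks, while C7-C2 forms and N6-C3 forms. In the reactant the ester oxygen is bonded to both C7 and C2. In the first product these three atoms make up a ring of three, and in the second product the vinyl group sits on the hydrazine nitrogen. The whole reaction is `C=[CH:3][CH2:7]O[C:2](=O)[NH:6]N>>O=[C:2]1O[CH2:7]1.C=[CH:3][NH:6]N`.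

Several questions are open from the drawings alone. How do the four distances stand at the saddle point? Do the two forming bonds stand at an equal share of their change, and do the two breaking ones? Where does charge sit on the four ring atoms?

On geometry, the calculation gives lengths of 2.07 Å for C7-C2 and 1.49 Å for N6-C3 and 2.32 Å for C7-C3 and 1.59 Å for N6-C2 at the transition state. To turn distances into shares of change a definition is needed: the charges are IAO charges and the bond orders are of Wiberg's kind, in the IAO basis, at B3LYP-D3(BJ)/def2-SVP on the data set's geometries. For the two forming bonds, the bond order of N6-C3 at the transition state, 0.91, is larger than that of C7-C2, 0.16. For the two breaking bonds, the bond order of C7-C3 at the transition state, 0.29, is smaller than that of N6-C2, 0.72. Expressed as shares, the calculation finds that N6-C3 has made 79% of its change in bond order at the transition state, and that C7-C2 has made 17% of its change in bond order. Of the breaking pair, C7-C3 has made 71% of its change in bond order, whereas N6-C2 has made 37% of its change in bond order. The two bonds at C7 can be set side by side: at the transition state, C7-C3 is further along than C7-C2. The same can be done for the two bonds at N6: N6-C3 is further along than N6-C2 at the transition state.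

Next come the charges on the four ring atoms. The calculation assigns a charge of -0.37 e on C7 at the transition state, and a charge of 0.59 e on C2. The remaining two ring atoms show a charge of -0.02 e on C3 and a charge of -0.03 e on N6.

Does the saddle point as a whole look like one side or the other? In the calculation, on average the four forming and breaking bonds stand at 51% of their change in bond order, and this is a central transition state.

The energies need their convention stated: what follows is electronic energy at B3LYP-D3/TZVP in the gas phase wherever nothing else is named, with each barrier counted from the reactant as the data set optimised it on its own. The energies are the RGD1 data set's own, at B3LYP-D3/TZVP; the set assigned the saddle point to this reaction with a trained classifier and reports no path followed from it at a DFT level; bond orders and charges are ours, at B3LYP-D3(BJ)/def2-SVP on the data set's geometries. How high is the climb? The calculation gives a barrier of 110.0 kcal/mol in electronic energy at B3LYP-D3/TZVP in the gas phase (above the reactant as the data set optimised it on its own). How do the two sides compare? The calculation gives a reaction energy of 54.2 kcal/mol in electronic energy at B3LYP-D3/TZVP in the gas phase (between the molecules of the two sides, each as the data set optimised it on its own). For the way back, the calculation gives a reverse barrier of 55.8 kcal/mol in electronic energy at B3LYP-D3/TZVP in the gas phase (above the separate products, each as the data set optimised it on its own).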